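On seeing `CO[C:4]1=[C:2](OC)[C@@H:5](C2CC2)[C:8]1=O>>CO[C:4](/[C:2](OC)=[CH:5]\C1CC1)=[C:8]=O`, the forecaster pictured a ring that twists open while one bond stretches.

What do the drawings themselves settle? The left side holds a four-membered ring. Its atoms are C4, C2, C5 and C8. C8 carries the carbonyl oxygen, C4 and C2 share the ring double bond and each carry a methoxy group, and C5 carries a hydrogen and the cyclopropyl group. On the right the ring is open: C8-C5 breaks, C4-C2 drops to a single bond, C8-C4 rises to a double bond and C2-C5 rises to a double bond. As drawn, from left to right, this step is an electrocyclic ring opening of a cyclobutenone to a vinylketene.

Three things have to be known: what the step costs, how far C8-C5 stretches at the saddle point, and where that saddle point lies along the path. The forecaster reasoned that the four-membered ring would make this cleavage cheaper than that of an open-chain bond. It reasoned that the sigma bond would still have to stretch before giving way. The forecaster argued that the methoxy groups would take away some of the driving force. The forecaster concluded with a single figure for the barrier. For the geometry, the forecaster assumed that the torsion of the ring would be partly complete at the saddle point. The transition state should then be central, neither reactant-like nor product-like. It reasoned its way to a single distance for C8-C5 as well.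

Each of these can now be tested, beginning with the stretch. The optimised structures have C8-C5 measuring 1.57 Å at the reactant end of the path and C8-C5 measuring 2.24 Å at the transition state. The forecast of 2.15 Å for C8-C5 was 0.09 Å too short, which counts as a hit.

A distance alone leaves open what has happened to the electrons, and a further measure has to be defined: by bond order is meant the Wiberg bond order in the IAO basis, by charge the IAO charge, at B3LYP-D3(BJ)/def2-SVP. What happens at the two ends of the breaking bond? One end is C8 with a charge of 0.33 e at the reactant end of the path and C8 with a charge of 0.34 e at the transition state. The other end is C5 with a charge of -0.14 e at the reactant end of the path and C5 with a charge of -0.21 e at the transition state.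

And the four bonds in play? The saddle point shows a C8-C5 bond order of 0.33 and a C8-C4 bond order of 1.36. Around C2 the calculation has a C2-C5 bond order of 1.32 and a C4-C2 bond order of 1.22. How far has the breaking bond travelled? C8-C5 has made 66% of its change in bond order. Along the path the bonds change in one stage. Where, then, does the saddle point lie? The blind forecast that the transition state would be central does not hold: the transition state is late.

The cost is still open, and its terms need fixing: barriers are counted from the minimum at the reactant end of the path; unless something else is named they are given in free energy (low modes after Grimme, 1 atm), in the gas phase, at ωB97M-V/def2-TZVP//B3LYP-D3(BJ)/def2-SVP. What separates the two ends of the step? The balance comes to a reaction energy of 17.5 kcal/mol in free energy (low modes after Grimme, 1 atm) between the minima at the two ends of the path at ωB97M-V/def2-TZVP//B3LYP-D3(BJ)/def2-SVP in the gas phase.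

Does a surrounding medium move the climb? Going from the gas phase to the SMD (solvation model based on density) continuum model of toluene at B3LYP-D3(BJ)/def2-SVP, in electronic energy, moves the barrier, counted from the reactant at its lowest located minimum, by 0.6 kcal/mol, which counts as about the same. Going from the gas phase to the SMD (solvation model based on density) continuum model of acetonitrile at B3LYP-D3(BJ)/def2-SVP, in electronic energy, moves the barrier, counted from the reactant at its lowest located minimum, by 0.7 kcal/mol, which counts as about the same.

And how much hangs on the choice of method? The barrier in free energy (low modes after Grimme, 1 atm) above the minimum at the reactant end of the path in the gas phase, always with the saddle point and the minima on both sides as optimised at B3LYP-D3(BJ)/def2-SVP, comes to 28.0 kcal/mol at B3LYP-D3(BJ)/def2-SVP, 31.3 kcal/mol at M06-2X/def2-TZVP, 33.2 kcal/mol at ωB97X-D/6-311+G(d,p), 32.9 kcal/mol at ωB97X-D/def2-TZVP and 32.0 kcal/mol at ωB97M-V/def2-TZVP. The blind forecast of 29.0 kcal/mol for the barrier in free energy (low modes after Grimme, 1 atm) above the minimum at the reactant end of the path at ωB97M-V/def2-TZVP//B3LYP-D3(BJ)/def2-SVP in the gas phase was 3.0 kcal/mol too low.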